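Two new bonds stand in `O=C(C(F)(F)F)/[CH:2]=[S+:7]/[O-:6].CC(C)(C)[C:4]#[CH:1]>>CC(C)(C)[C:4]1=[CH:1][C@@H:2](C(=O)C(F)(F)F)[S:7][O:6]1`: C2-C1 and O6-C4. C2-S7, drawn double on the left, drops to a single bond. C1-C4, drawn triple on the left, drops to a double bond. As drawn, no bond breaks outright, and the five atoms C1, C2, S7, O6 and C4 close a ring. C2 carries the trifluoroacetyl group, C4 the tert-butyl group and C1 its hydrogen.

The step drawn here, read from left to right, is a 1,3-dipolar cycloaddition of a sulfine (a thiocarbonyl oxide) to an alkyne. This sulfine has two forms, and this step starts from the one with the larger group on carbon across from the oxygen; its barrier and reaction energy count from that form alone.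

The saddle point and the minima on both sides were optimised at B3LYP-D3(BJ)/def2-SVP in the gas phase, and at the saddle point the reacting atoms form a ring of five atoms. Every other level here is a single point on those geometries.

How high is the barrier at the level of the geometry itself? Unless the sentence names something else, read every energy as electronic energy at B3LYP-D3(BJ)/def2-SVP in the gas phase and every barrier as measured from the separated molecules. The calculation finds a barrier of 8.1 kcal/mol at B3LYP-D3(BJ)/def2-SVP in the gas phase, in electronic energy, above the separated molecules.

What do the single points give for this saddle point? The first of them leaves out the dispersion term. It yields a barrier of 16.1 kcal/mol at B3LYP/def2-SVP//B3LYP-D3(BJ)/def2-SVP in the gas phase, in electronic energy, above the separated molecules. A change of basis set brings a barrier of 16.7 kcal/mol at B3LYP-D3(BJ)/def2-TZVP//B3LYP-D3(BJ)/def2-SVP in the gas phase, in electronic energy, above the separated molecules. The third single point comes to a barrier of 20.2 kcal/mol at ωB97M-V/def2-TZVP//B3LYP-D3(BJ)/def2-SVP in the gas phase, in electronic energy, above the separated molecules. The fourth comes to a barrier of 16.6 kcal/mol at ωB97X-D/6-311+G(d,p)//B3LYP-D3(BJ)/def2-SVP in the gas phase, in electronic energy, above the separated molecules.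

And how far apart do the two sides of the step lie? For the level of the geometry, the calculation has a -66.3 kcal/mol reaction energy at B3LYP-D3(BJ)/def2-SVP in the gas phase, in electronic energy, between the separate, relaxed molecules of the two sides. The single points, taken in the same order, begin with a -58.4 kcal/mol reaction energy at B3LYP/def2-SVP//B3LYP-D3(BJ)/def2-SVP in the gas phase, in electronic energy, between the separate, relaxed molecules of the two sides. The second of them stands at a -47.7 kcal/mol reaction energy at B3LYP-D3(BJ)/def2-TZVP//B3LYP-D3(BJ)/def2-SVP in the gas phase, in electronic energy, between the separate, relaxed molecules of the two sides. The third brings a -55.6 kcal/mol reaction energy at ωB97M-V/def2-TZVP//B3LYP-D3(BJ)/def2-SVP in the gas phase, in electronic energy, between the separate, relaxed molecules of the two sides. The fourth brings a -62.8 kcal/mol reaction energy at ωB97X-D/6-311+G(d,p)//B3LYP-D3(BJ)/def2-SVP in the gas phase, in electronic energy, between the separate, relaxed molecules of the two sides.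

Set beside the barrier at the geometry's own level, how large is each shift? Take the dispersion term to begin with: at B3LYP-D3(BJ)/def2-SVP, in electronic energy, the D3(BJ) dispersion term lowers the barrier, counted from the separated molecules, by 8.0 kcal/mol. For the change of basis set, in electronic energy in the gas phase, the change from B3LYP-D3(BJ)/def2-SVP to B3LYP-D3(BJ)/def2-TZVP//B3LYP-D3(BJ)/def2-SVP raises the barrier, counted from the separated molecules, by 8.6 kcal/mol. For the third single point, in electronic energy in the gas phase, the change from B3LYP-D3(BJ)/def2-SVP to ωB97M-V/def2-TZVP//B3LYP-D3(BJ)/def2-SVP raises the barrier, counted from the separated molecules, by 12.1 kcal/mol. For the fourth, in electronic energy in the gas phase, the change from B3LYP-D3(BJ)/def2-SVP to ωB97X-D/6-311+G(d,p)//B3LYP-D3(BJ)/def2-SVP raises the barrier, counted from the separated molecules, by 8.5 kcal/mol.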